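`O=[C:7]([OH:8])[CH:5]1CC[C:4]1=[O:6]`

Notes to self, reading the drawing: a carboxylic acid group (C7, O8, H8) hangs on ring carbon C5, and right next to it in the same four-membered ring stands the ketone carbon C4 with its oxygen O6, in `O=[C:7]([OH:8])[CH:5]1CC[C:4]1=[O:6]>>C1C[CH:5]=[C:4]1[OH:6].O=[C:7]=[O:8]`. A hydrogen-oxygen bond forms, a carbon-carbon bond breaks, a hydrogen-oxygen bond breaks, a carbon-carbon single bond becomes a double bond, a carbon-oxygen single bond becomes a double bond and a carbon-oxygen double bond becomes a single bond: this pattern the step shares with the other members of its class, steps that start from one molecule, all from two public data sets, all recomputed at one level. In the steps of one class the same bonds change and the same ones share an atom; the members have at most 10 non-hydrogen atoms. The reactant is a beta-keto acid: C5 carries one hydrogen, the acid carbon C7 and a ring methylene, and C7 carries a carbonyl oxygen besides O8. H8 starts on O8 and ends on O6: O8-H8 breaks and O6-H8 forms. C5-C7 breaks, and C7 is lost from the ring. C7-O8 rises to a double bond, which gives carbon dioxide, `O=[C:7]=[O:8]`, with C7 doubly bonded to both oxygens. In the ring, C5-C4 rises to a double bond and C4-O6 drops to a single bond. At the saddle point the reacting atoms form a ring of six atoms: O6, H8, O8, C7, C5 and C4. The other product, `[OH:6][C:4]1=[CH:5]CC1`, is an enol: C4 now bears a hydroxyl group, and C5 has a ring double bond where the acid group stood. B3LYP-D3(BJ)/def2-SVP, gas phase, for energies, geometries and harmonic frequencies alike; in this class one molecule passes through the saddle point, and both barriers count from the minimum at the reactant end of the path. Zero-point energy is what a molecule's vibrations keep at absolute zero; a barrier takes in its change from starting point to saddle point. This step has an electronic barrier of 25.9 kcal/mol; with zero-point energy it stands at 23.9 kcal/mol: a correction of -2.0 kcal/mol. Over 31 counted steps of the class: a median correction of -3.7 kcal/mol, -4.4 kcal/mol to -2.2 kcal/mol for four in five; this step's correction lies over that range. To estimate a further step of this class, take 3.7 kcal/mol off its electronic barrier and expect to be within 1.5 kcal/mol, as for at least four in five counted steps. For this step the median correction gives 22.2 kcal/mol, the computed barrier 23.9 kcal/mol: a gap of 1.7 kcal/mol, outside the margin.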